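The reaction as drawn is `CC(=O)c1ccc([C:3]([C:9](C)=[CH2:6])=[N+:4]=[N-:2])cc1>>CC(=O)c1ccc([C:3]2=[C:9](C)[CH2:6][N:2]=[N:4]2)cc1`, and its left-hand side shows which groups sit at the reacting atoms. C3, the diazo carbon, bears a phenyl ring with an acetyl group para to it, and it is also bonded to C9. C9 carries a methyl group and is joined by a double bond to the methylene end, C6. As drawn, from left to right, this step is a 1,5-electrocyclisation of a vinyldiazo compound to a 3H-pyrazole.

On the left stands an open-chain molecule in which five atoms, C6, C9, C3, N4 and N2, form a row from the methylene end to the terminal nitrogen. N4 is drawn with a formal positive charge and N2 with a formal negative charge. On the right stands a neutral molecule with no formal charges, whose five-membered ring is built from those same five atoms. The one new bond is C6-N2, which closes the ring between the methylene carbon and the terminal nitrogen. No bond is drawn as breaking. C6-C9 drops to a single bond, and C9-C3 rises to a double bond. The carbon-carbon double bond of the product therefore lies inside the ring, between the carbon with the methyl group and the carbon with the aryl group. The link between C3 and N4 is drawn double on the left and single on the right. C6, with its two hydrogens, is the one ring atom of the product that has no double bond.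

The geometries come from B3LYP-D3(BJ)/def2-SVP and stay the same at both levels; the comparison is of electronic energies in the gas phase; by reaction energy is meant the difference between the reactant and the product, each at its lowest located minimum. This step's reaction energy reads -10.9 kcal/mol at B3LYP/def2-SVP and -10.4 kcal/mol at B3LYP-D3(BJ)/def2-SVP: the reaction energy shifts by +0.5 kcal/mol. In this class, with 97 steps counted, the median shift is +0.4 kcal/mol, with eight of ten between 0.0 kcal/mol and +0.7 kcal/mol; this step is among those counted and lies inside that span. For a further step in this class, add 0.4 kcal/mol to its reaction energy at B3LYP/def2-SVP to estimate the one at B3LYP-D3(BJ)/def2-SVP, with a margin of 0.4 kcal/mol (how far the span above reaches from its median); the margin is on the shift between the two levels alone, not on how accurate either level is. On this step: -10.9 kcal/mol plus 0.4 kcal/mol gives -10.5 kcal/mol; the calculation at B3LYP-D3(BJ)/def2-SVP has -10.4 kcal/mol, a gap of 0.1 kcal/mol, inside the margin.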